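The bonds at stake in `O=[N+]([O-])c1ccc(-c2cc[n:5][c:4]([N:7]=[N+:1]=[N-:6])c2)cc1>>O=[N+]([O-])c1ccc(-c2cc[n:5]3[n:6][n:1][n:7][c:4]3c2)cc1` are three: N5-N6 forms, C4-N7 gains double-bond character and N1-N6 loses double-bond character, and no bond breaks. The reactant `[N-:6]=[N+:1]=[N:7][c:4]1cc(-c2ccc([N+](=O)[O-])cc2)cc[n:5]1` is a pyridine in which N5 is the ring nitrogen and C4 is a ring carbon next to it. C4 bears an azide group, and the ring carbon para to N5 bears a phenyl ring with a nitro group para to the pyridine ring. The azide chain leaves C4 through N7, runs on to the central N1 and ends at the terminal N6. Both links of this chain are drawn double, with a formal positive charge on N1 and a formal negative charge on N6, and C4-N7 is drawn as a single bond. Counted from N5 through C4, N7 and N1, the atom N6 lies four bonds away, so a new bond between N5 and N6 closes a ring. The product `O=[N+]([O-])c1ccc(-c2cc[n:5]3[n:6][n:1][n:7][c:4]3c2)cc1` carries a five-membered ring of four nitrogens and one carbon, fused to the six-membered pyridine ring. C4 and N5 are the two atoms shared by both rings. N5 has two neighbours in the reactant and three in the product. N6, a chain end with one neighbour in the reactant, has two in the product. N1 stays the middle atom of the chain, bonded to N7 and N6 in both structures, and as drawn in the product neither N1 nor N6 carries a formal charge. Reactant and product are isomers: no atom enters or leaves, and the nitro group and the phenyl ring keep all their bonds. How high is the saddle point on the way from the open azide to the fused ring?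

Each number in a solvent rests on single points at the gas-phase geometries, in electronic energy at B3LYP-D3(BJ)/def2-SVP, and is set against the gas phase; the barrier is counted from the minimum at the reactant end of the path; up to 0.5 kcal/mol counts as about the same. The calculation gives this ring closure a barrier of 20.9 kcal/mol in the gas phase. In acetonitrile the conductor-like model lowers the barrier by 1.5 kcal/mol and SMD lowers it by 2.4 kcal/mol. In toluene the conductor-like model lowers the barrier by 0.8 kcal/mol and SMD lowers it by 1.4 kcal/mol. In the conductor-like model the barrier comes out 0.7 kcal/mol lower in acetonitrile than in toluene. The charges are IAO charges. The labelled atoms are the pyridine nitrogen N5, the ring carbon C4 and the three azide nitrogens N7, N1 and N6; at them N5-N6 forms, C4-N7 gains double-bond character and N1-N6 loses double-bond character. Signs aside, the labelled atoms bear 0.36 e less charge at the transition state than at the reactant end of the path. In every 100 steps computed alike whose labelled atoms bear over 0.10 e less charge, signs aside, at the transition state, acetonitrile in the conductor-like model lowers the barrier in 31, raises it in 34 and leaves it about the same in 35: this step belongs to the 31 with the lower barrier; in SMD acetonitrile lowers this step's barrier.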